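The bonds to be made and broken stand in the reaction as drawn, `N#C[C:5]#[N+:8][O-:4].O=C[C:1](Cl)=[CH2:7]>>N#C[C:5]1=[N:8][O:4][CH2:7][C@@:1]1(Cl)C=O`. As drawn, from left to right, this step is a 1,3-dipolar cycloaddition of a nitrile oxide to an alkene.

Two bonds are new: C5-C1 forms and O4-C7 forms. The carbon end of the nitrile oxide, C5, joins the alkene carbon that bears the substituents, C1, and the oxygen end, O4, joins the methylene end, C7. No pair of atoms bonded on the left is parted on the right. C5-N8, drawn as a triple bond, drops to a double bond, and C1-C7, drawn as a double bond, drops to a single bond. N8-O4 is drawn as a single bond on both sides of the arrow. On the left, N8 carries a formal positive charge and O4 a formal negative charge; on the right, both atoms are neutral.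

The nitrile oxide is an open chain of five heavy atoms with no hydrogen: the nitrogen and carbon of the cyano group, then C5, N8 and O4. The cyano group sits on C5. In the alkene, C7 carries two hydrogens, and C1 bears a chlorine and a formyl group. The chlorine, the cyano group and the formyl group are drawn unchanged in the product.

What is new in the product is a five-membered ring of C5, N8, O4, C7 and C1. C1 now has four different neighbours, the chlorine, the formyl carbon, C5 and C7, and is drawn as a stereocentre.

Counted from the separated molecules: electronic energies, gas phase, geometries from B3LYP-D3(BJ)/def2-SVP throughout. Between B3LYP/def2-SVP and B3LYP-D3(BJ)/def2-SVP this step's barrier moves by -7.2 kcal/mol: from 19.3 kcal/mol to 12.1 kcal/mol. Of its class 1,453 steps are computed alike: for them that move has a median of -7.7 kcal/mol, and eight of ten lie between -9.1 kcal/mol and -6.3 kcal/mol: this step lies inside that span. The barrier at B3LYP/def2-SVP with the class's median added came within 1.4 kcal/mol of the barrier at B3LYP-D3(BJ)/def2-SVP in eight of ten or more of these steps: allow for as much on a next step of the class. For this step too the sum came within the allowance: 11.6 kcal/mol, 0.5 kcal/mol from its barrier at B3LYP-D3(BJ)/def2-SVP.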